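`COC(=O)[C@:7]12[C@](C)(SC)C[C@H:4]([CH:1]=[CH:5]1)[O:6][C:3]2=O`

A methyl ester sits on the reacting carbon C7, and next to C7 stands a carbon bearing a methyl group and a methylthio group: `COC(=O)[C@:7]12[C@](C)(SC)C[C@H:4]([CH:1]=[CH:5]1)[O:6][C:3]2=O>>COC(=O)[C:7]1=[CH:5][CH:1]=[CH:4]C[C@@]1(C)SC.O=[C:3]=[O:6]`. The step drawn here, read from left to right, is a retro-Diels-Alder loss of carbon dioxide from the bicyclic adduct of a 2-pyrone and an alkene. The reactant has two bridgeheads, C7 and C4, joined by three bridges of two atoms each. One bridge is the double bond C5-C1, with one hydrogen on each carbon. A second is the lactone link, in which C3 carries a carbonyl oxygen and is bonded to C7 and O6, while O6 is bonded to C4. The third runs from the substituted carbon on C7 through a methylene group to C4, which also bears one hydrogen. C7 has no hydrogen: its four bonds go to the ester carbon, C3, C5 and the substituted carbon. Two bonds break in the step, C7-C3 and C4-O6, and they cut the lactone link out of the bicycle. C3 departs with O6 and its carbonyl oxygen as carbon dioxide, in which O6-C3 rises to a double bond. The product is a six-membered ring with two new double bonds: C7-C5 and C1-C4 each rise to a double bond, and C5-C1 drops to a single bond. C7 now bears the ester on a ring double bond. Electronic energies in the gas phase, barriers from the reactant at its lowest located minimum; both levels on geometries from B3LYP-D3(BJ)/def2-SVP. At B3LYP/def2-SVP this step's barrier is 28.9 kcal/mol, at B3LYP-D3(BJ)/def2-SVP 28.5 kcal/mol: a move by -0.4 kcal/mol. That move has a median of -0.3 kcal/mol in its class (244 steps computed alike) and runs from -0.7 kcal/mol to +0.2 kcal/mol in eight of ten: this step lies inside that span. The class's median move is small, -0.3 kcal/mol, so it is the allowance that counts; the barrier at B3LYP-D3(BJ)/def2-SVP of a next step computed alike is estimated by its barrier at B3LYP/def2-SVP with the class's median added, give or take 0.5 kcal/mol: in the class itself that held for eight of ten or more of the steps. Left as it stands, this step's 28.9 kcal/mol at B3LYP/def2-SVP lies 0.4 kcal/mol from its barrier at B3LYP-D3(BJ)/def2-SVP; with the median added the sum reads 28.6 kcal/mol and misses by 0.1 kcal/mol: within the allowance. This step is itself among the 244 steps counted. This step's barrier is better taken from ωB97M-V/def2-TZVP, which on the same geometries gives 35.6 kcal/mol.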